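The forecaster thought first of a three-membered ring coming apart. Let us put the structure on the board: `C[CH:2]1[CH:3](O)[C:6]1(C)[C-:1]=[NH2+:9]`. The ring is C2, C3 and C6. C3 bears the hydroxyl group, C2 a methyl group, and C6 a methyl group as well as C1, the formally negative carbon that is drawn doubly bonded to the positive N9. The products are `C[C:6]#[C:1][NH2:9]` and `C/[CH:2]=[CH:3]\O`. Read off the drawings, C3-C6 breaks and C2-C6 breaks, C3-C2 rises to a double bond, C1-C6 rises to a triple bond, C1-N9 drops to a single bond, and C6 leaves with C1 and N9 as one fragment.

What would somebody expect who sees only this? The forecaster reasoned that the electrons released at C6 would go at once into the bond to C1, so that the leaving fragment should emerge as a closed-shell alkyne bearing its amino group. It expected the opening of the small ring and the loss of the charge separation to help the step along. It also expected a price for stretching two single bonds in the same step, and its guess for the barrier was pitched between those two considerations.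

On the two breaking bonds, the forecaster argued that they should stretch unequally. It reasoned that the hydroxyl group could support positive character growing at C3, while negative character at C6 could spread through C1 toward N9. It thought that C2 would get no such help from its methyl group. The bond from C6 to C3 was therefore expected to be the longer of the two at the transition state. The forecaster judged that both bonds would be stretched but neither severed, so it guessed a central transition state.

Now we turn to the calculation, geometry first. For the intact ring the calculation gives C3-C6 measuring 1.53 Å at the reactant end of the path and C2-C6 measuring 1.55 Å. At the saddle point it gives C3-C6 at 2.41 Å and C2-C6 at 1.96 Å at the transition state. How far has each bond gone electronically? A word on definitions: charges are IAO charges and bond orders are Wiberg bond orders in the IAO basis, at B3LYP-D3(BJ)/def2-SVP. With that settled, C3-C6 stands at 81% of its change in bond order at the transition state, and C2-C6 stands at 49% of its change in bond order. For the sequence, along the path C3-C6 changes before C2-C6, and along the path the bonds change in one stage. The calculation also finds C1-C6 with a bond order of 1.99 at the transition state and C3-C2 with a bond order of 1.41. What of the polarization at the ring carbons? The calculation puts C3 with a charge of 0.09 e at the reactant end of the path and then C3 with a charge of 0.08 e at the transition state. For the other end of that bond we have C6 with a charge of -0.01 e at the reactant end of the path and C6 with a charge of -0.10 e at the transition state.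

Next we ask how high the saddle point lies, and for that we need a convention: unless something else is named, an energy here is an electronic energy at ωB97M-V/def2-TZVP on geometries from B3LYP-D3(BJ)/def2-SVP in the gas phase, and a barrier is counted from the minimum at the reactant end of the path. According to the calculation, on this one geometry the barrier in electronic energy above the minimum at the reactant end of the path in the gas phase comes to 38.2 kcal/mol at B3LYP-D3(BJ)/def2-SVP, 46.1 kcal/mol at M06-2X/def2-TZVP and 47.1 kcal/mol at ωB97M-V/def2-TZVP. Across the whole step the calculation yields a reaction energy of 2.3 kcal/mol in electronic energy between the minima at the two ends of the path at ωB97M-V/def2-TZVP//B3LYP-D3(BJ)/def2-SVP in the gas phase.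

We go through the guesses one at a time. On the bond at the hydroxyl-bearing carbon: the blind forecast of 2.30 Å for C3-C6 at the transition state came out 0.11 Å too short, which counts as a hit. On its neighbour: the forecast of 1.98 Å for C2-C6 came out 0.02 Å too long, which counts as a hit. On where the saddle point sits: the blind forecast that the transition state would be central does not hold: the transition state is late. On the height: the blind forecast of 33.0 kcal/mol for the barrier in electronic energy above the minimum at the reactant end of the path at ωB97M-V/def2-TZVP//B3LYP-D3(BJ)/def2-SVP in the gas phase came out 14.1 kcal/mol too low.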